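From `C[C:4](=[CH2:1])[CH-:8][N+:6](Cc1ccccc1)=[CH2:2]>>C[C:4]1=[CH:8][N:6](Cc2ccccc2)[CH2:2][CH2:1]1`, the bond to be made is C2-C1, and no link between two atoms has to be broken. As drawn, from left to right, this step is a 1,5-electrocyclisation of a C-vinyl azomethine ylide. The reactant has a chain of five atoms running C1, C4, C8, N6, C2. C1 is a methylene end, doubly bonded to C4. C4 carries a methyl group and is singly bonded to C8. C8 bears one hydrogen and the formal negative charge, and is singly bonded to N6. N6 bears the formal positive charge and a benzyl group, and is doubly bonded to C2, the second methylene end. Along with the new bond between the two methylene ends, C4-C1 drops to a single bond, C8-C4 rises to a double bond, and N6-C2 drops to a single bond. What is new in `C[C:4]1=[CH:8][N:6](Cc2ccccc2)[CH2:2][CH2:1]1` is a five-membered ring of N6, C2, C1, C4 and C8, with its double bond between C4 and C8 and with the formal charges gone from N6 and C8. Geometries from B3LYP-D3(BJ)/def2-SVP; on them electronic energies in the gas phase, barriers from the reactant at its lowest located minimum. Between M06-2X/def2-TZVP and ωB97M-V/def2-TZVP this step's barrier moves by -1.2 kcal/mol: from 10.3 kcal/mol to 9.1 kcal/mol. Among the 102 steps of its class computed alike the median move is -1.6 kcal/mol; between -2.4 kcal/mol and -1.2 kcal/mol lie eight of ten: this step lies at the upper edge of that span. For a next step computed alike expect the barrier at ωB97M-V/def2-TZVP within 0.8 kcal/mol of its barrier at M06-2X/def2-TZVP plus the class's median: it held in eight of ten or more of these steps. With nothing added this step's barriers at M06-2X/def2-TZVP and at ωB97M-V/def2-TZVP lie 1.2 kcal/mol apart; with the median added the sum reads 8.7 kcal/mol and misses by 0.4 kcal/mol: within the allowance. This step belongs to the 102 steps counted.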